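`C[S@:2](=O)[O:9][CH2:3][C:7](c1c(F)c(F)c(F)c(F)c1F)=[CH2:4]`

C4-S2 has to be made and C3-O9 has to be broken in this reaction: `C[S@:2](=O)[O:9][CH2:3][C:7](c1c(F)c(F)c(F)c(F)c1F)=[CH2:4]>>C[S@@:2](=O)([CH2:4][C:7](c1c(F)c(F)c(F)c(F)c1F)=[CH2:3])=[O:9]`. As drawn, from left to right, this step is a [2,3] rearrangement of an allyl sulfinate to an allyl sulfone.

Notes to self, left side of the arrow: the reactant is a sulfinate ester. S2 bears a methyl group, one doubly bound oxygen and O9. O9 links S2 to the methylene carbon C3. C3 is joined to C7, and C7 carries a pentafluorophenyl ring and a double bond to the terminal methylene carbon C4. The five other carbons of the aromatic ring each bear a fluorine. Reading along the chain gives S2, O9, C3, C7, C4, with sulfur at one end and the alkene terminus at the other.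

Now the changes. C3-O9 breaks, which leaves O9 bound to sulfur alone, and O9-S2 rises to a double bond. C4-S2 forms, joining sulfur to the alkene terminus. C4-C7 drops to a single bond, and C7-C3 rises to a double bond. At the saddle point, S2, O9, C3, C7 and C4 form a ring of five atoms.

New in the product, a sulfone: S2 bears two doubly bound oxygens, the methyl group and C4. C4 is a methylene carbon linking sulfur to C7, and C3 is the terminal methylene carbon of the alkene.

In this class one molecule passes through the saddle point; its barriers here are measured from the reactant at its lowest located minimum, at B3LYP-D3(BJ)/def2-SVP, gas phase, on that level's own geometries and harmonic frequencies. A barrier with zero-point energy is the electronic barrier plus the change in the energy that vibrations retain at absolute zero. In electronic energy the barrier is 37.8 kcal/mol, with zero-point energy 36.8 kcal/mol: this step's correction comes to -1.0 kcal/mol. 48 steps of the class are counted: their median correction is -1.1 kcal/mol, and four of five run from -1.4 kcal/mol to -0.9 kcal/mol; this step's correction lies inside that range. With only the electronic barrier of a further step in hand: take off 1.1 kcal/mol, keep 0.3 kcal/mol as margin; at least four of five counted steps lay inside. Here: 36.7 kcal/mol with the median correction, 36.8 kcal/mol by the calculation: 0.1 kcal/mol apart, inside the margin.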